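What can be read off the drawing before any number is asked for? The reactant is `[H]/N=C(/C#N)OC=O`, with labels `[H]/N=[C:6](\OC=O)[C:3]#[N:7]`. C6 is the carbon on which everything hangs. It is doubly bonded to an imino nitrogen that bears a hydrogen, it is singly bonded to the oxygen of a formyloxy group, and it holds a cyano group through C3. N7 is the outer atom of that cyano group. The product is `[C-:3]#[N+:7][C:6](=N)OC=O`, in which the same two-atom unit is held through N7, with a formal positive charge on N7 and a formal negative charge on C3. So C6-C3 breaks and C6-N7 forms. C6, C3 and N7 are the only reacting atoms, and at the transition state they make a ring of three.

What would one guess from this alone? The forecaster reasoned that the lone pairs of the imino nitrogen and of the ester oxygen could support C6 as its bond to C3 lengthens. It thought that the leaving unit could behave like an anion lying sideways over C6, and that this should ease the shift. The forecaster held that a strong bond to C3 must still be given up, so it expected a real price for the step. The forecaster judged the product to be the poorer partner in energy, so it expected a late transition state. It reasoned that C6-C3 would be long there while C6-N7 would be only partly made, so that the breaking should run ahead of the forming. The forecaster pictured no resting place for the sideways unit, so the path should pass in one stage.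

Each of these guesses needs a number. Two conventions come beforehand: the charges are IAO charges and the bond orders are of Wiberg's kind, in the IAO basis. Also, barriers are counted from the minimum at the reactant end of the path; unless something else is named they are given in electronic energy, in the gas phase, at B3LYP-D3(BJ)/def2-SVP.

Where do the three atoms stand on the reactant side of the stretch, and what has been paid there? The calculation gives a point for this: 25% into the stretch of the path in which the bonds change, the electronic energy at B3LYP-D3(BJ)/def2-SVP in the gas phase stands at 52.2 kcal/mol above the minimum at the reactant end of the path; C6-N7 is 1.93 Å long (bond order 0.22), C6-C3 is 1.58 Å long (0.79).

How high is the top? The calculation gives a 56.8 kcal/mol barrier in electronic energy above the minimum at the reactant end of the path at B3LYP-D3(BJ)/def2-SVP in the gas phase. On the same geometries, a second treatment gives a 51.2 kcal/mol barrier in electronic energy above the minimum at the reactant end of the path at ωB97M-V/def2-TZVP//B3LYP-D3(BJ)/def2-SVP in the gas phase. As to the height, the blind forecast of 35.0 kcal/mol for the barrier in electronic energy above the minimum at the reactant end of the path at B3LYP-D3(BJ)/def2-SVP in the gas phase came out 21.8 kcal/mol too low.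

Where on the stretch does that top lie? By the calculation, the transition state comes at 41% of the stretch of the path in which the bonds change. On the position, the blind forecast that the transition state would be late does not hold: judged by how far the bond changes have come, the transition state is central.

Does one of the two bonds to C6 move ahead of the other? The midpoints of change are what has to be known. The calculation finds that C6-C3 is half changed at 45% of the stretch of the path in which the bonds change, and that C6-N7 is half changed at 46% of that stretch. On the sequence, the blind forecast that C6-C3 would change before C6-N7 along the path stays open: the calculation does not settle it.

Is there any pause between the top and the product? On the shape of the path, the forecast that the path would run in one stage holds: the path has a single stage.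

What remains is to look at the product end, where the unit should be held through N7 and C3 should stand free of C6. In the calculation, 98% into the stretch of the path in which the bonds change, the electronic energy at B3LYP-D3(BJ)/def2-SVP in the gas phase stands at 31.5 kcal/mol above the minimum at the reactant end of the path; C6-N7 is 1.42 Å long (bond order 0.94), C6-C3 is 2.25 Å long (0.05).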